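`N[CH:9](/C=C/O)[OH:8]`

The bonds to make and break all sit at the named atoms C9, O8, H9 and H8 of this reaction: `N[CH:9](/C=C/O)[OH:8]>>N[C:9](/C=C/O)=[O:8].[H][H]`. A hydrogen-hydrogen bond forms, a carbon-hydrogen bond breaks, a hydrogen-oxygen bond breaks and a carbon-oxygen single bond becomes a double bond: this step and the other members of its class, steps that start from one molecule, taken from two public data sets and computed anew, share this pattern of bonds. The class takes in which changing bonds share an atom and leaves out all else in a structure; in size the members go up to 9 non-hydrogen atoms. H8-H9 is the one bond that forms here. Its two hydrogens start on neighbouring atoms of a single molecule: H9 sits on C9, H8 sits on O8, and C9-H9 and O8-H8 are the two bonds that break. The reactant is a small open chain with no ring and no formal charge. C9 is a saturated carbon carrying four different things: an amino group, the hydroxyl oxygen O8, the hydrogen H9 and one end of a carbon-carbon double bond. That double bond is drawn trans, and its other end bears a second hydroxyl group. That end of the chain is an enol. O8 is bonded to C9 and H8 and to nothing else. At the saddle point the reacting atoms C9, O8, H8 and H9 form a ring of four atoms. New in the product: C9-O8 rises to a double bond, C9 now bears O8, the amino group and the alkenyl chain, and O8 is bonded to C9 alone. This molecule is an amide. The other product is a molecule of dihydrogen. The geometries come from B3LYP-D3(BJ)/def2-SVP; the barriers, electronic energies in the gas phase, count from the minimum at the reactant end of the path. At B3LYP/def2-SVP this step's barrier is 60.8 kcal/mol, at B3LYP-D3(BJ)/def2-SVP 60.0 kcal/mol: a move by -0.8 kcal/mol. Over 106 steps of the class, computed alike, that change has a median of -0.5 kcal/mol; its middle eight tenths run from -1.0 kcal/mol to -0.3 kcal/mol: this step lies inside that span. In the median the class hardly moves, by -0.5 kcal/mol: what matters is the allowance; for a next step of this class computed alike, add the class's median to its barrier at B3LYP/def2-SVP and allow 0.5 kcal/mol either way for the barrier at B3LYP-D3(BJ)/def2-SVP: it held in eight of ten or more of these steps. Left as it stands, this step's 60.8 kcal/mol at B3LYP/def2-SVP lies 0.8 kcal/mol from its barrier at B3LYP-D3(BJ)/def2-SVP; the sum with the median, 60.3 kcal/mol, is 0.3 kcal/mol off, within the allowance. This step belongs to the 106 steps counted.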